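A bench chemist reads a drawing like this by asking what hangs on each reacting atom. In one partner, `CC(=O)[C:9]#[N+:1][O-:7]`, C9 carries an acetyl group, so a ketone carbonyl stands right next to it, and the chain runs from C9 through N1 to O7, with the formal plus charge on N1 and the formal minus charge on O7. In the other partner, `C[C:5]#[C:2]C1CCC1`, the two alkyne carbons carry different groups: C5 has a methyl group and C2 has a cyclobutyl group, and neither carbon has a hydrogen on it. The whole change as drawn is `CC(=O)[C:9]#[N+:1][O-:7].C[C:5]#[C:2]C1CCC1>>CC(=O)[c:9]1[n:1][o:7][c:2](C2CCC2)[c:5]1C`.

As drawn, from left to right, this step is a 1,3-dipolar cycloaddition of a nitrile oxide to an alkyne.

Follow the labels across the arrow. C9-C5 is a new bond and O7-C2 is a new bond, which closes a ring of five atoms: C9, N1, O7, C2 and C5. The oxygen O7 lands on the carbon with the cyclobutyl group, and C9 lands on the carbon with the methyl group. The acetyl group stays on C9. That much the drawing gives. The height of the climb, the place of its top and the timing of the two new bonds take a calculation.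

Two ground rules for the numbers come here. Unless something else is named, an energy here is an electronic energy at B3LYP-D3(BJ)/def2-SVP in the gas phase, and a barrier is counted from the complex of the two partners. In the same way, the bond orders are of Wiberg's kind, in the IAO basis and the charges are IAO charges.

Take the pair C9-C5 and O7-C2 and keep an eye on them along the path. 3% into the stretch of the path in which the bonds change, the electronic energy at B3LYP-D3(BJ)/def2-SVP in the gas phase stands at 14.5 kcal/mol above the complex of the two partners; C9-C5 is 2.51 Å long (bond order 0.09), O7-C2 is 2.62 Å long (0.06).

Where does the transition state lie? The transition state lies at 20% of the stretch of the path in which the bonds change. The calculation gives a 17.3 kcal/mol barrier in electronic energy above the complex of the two partners at B3LYP-D3(BJ)/def2-SVP in the gas phase for the climb to that point. Beside it stands a 20.5 kcal/mol barrier in electronic energy above the complex of the two partners at ωB97M-V/def2-TZVP//B3LYP-D3(BJ)/def2-SVP in the gas phase. How far have the bond changes come at that point? Judged by how far the bond changes have come at the transition state, 17% on average (under 40% early, over 60% late), the transition state is early; the per cent of the stretch says where it lies on the way, which is another measure.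

Do the two new bonds change together or one after the other? Along the path O7-C2 lags behind C9-C5. In detail, C9-C5 reaches half of its change at 41% of the stretch of the path in which the bonds change, and O7-C2 reaches half of its change at 60% of that stretch. The path runs in one stage.

Back to the ring atoms, then: look again at C9-C5 and O7-C2. 98% into the stretch of the path in which the bonds change, the electronic energy at B3LYP-D3(BJ)/def2-SVP in the gas phase stands at 57.7 kcal/mol below the complex of the two partners; C9-C5 is 1.48 Å long (bond order 1.15), O7-C2 is 1.47 Å long (1.01). At 98% of that stretch the path is not yet at its end: the energy there lies 17.8 kcal/mol above the minimum at the product end of the path. The step as a whole has a reaction energy in electronic energy between the minima at the two ends of the path at B3LYP-D3(BJ)/def2-SVP in the gas phase that comes to -75.5 kcal/mol.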